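`C[C:9]#[N+:5][S-:2].CO[C:8]#[CH:3]>>CO[c:8]1[c:9](C)[n:5][s:2][cH:3]1`

`[CH:9]#[N+:5][S-:2].CO[C:8]#[CH:3]>>CO[c:8]1[cH:9][n:5][s:2][cH:3]1`

One class holds both reactions shown: taken from left to right as drawn, either one is a 1,3-dipolar cycloaddition of a nitrile sulfide to an alkyne.

One group separates the two reactions: the methyl member carries a methyl group on C9, and the hydrogen member carries a hydrogen atom there. In both reactions the left-hand side holds two molecules: the nitrile sulfide, an open chain of C9, N5 and S2, and the alkyne, with a methoxy group on C8 and a hydrogen atom on C3. The right-hand side of each holds one molecule, a five-membered ring of C8, C9, N5, S2 and C3. Two bonds form: C9-C8 and S2-C3. C9-N5 and C8-C3, triple bonds on the left-hand side, stand as ring bonds on the right-hand side, and no pair of joined atoms comes apart. The changed group sits directly on C9, an atom whose bonds change: at the end of the open chain on the left-hand side, and on the ring carbon between N5 and C8 on the right-hand side.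

A reaction energy is, for both members, the difference between the separate, relaxed molecules of the two sides, left-hand side subtracted from right-hand side; lower means more negative or less positive, and a lower member is named only where the two differ by more than 1.0 kcal/mol; only the medium changes; the reaction energies stay electronic and at B3LYP-D3(BJ)/def2-SVP; the structures of reactants and products were optimised once, in the gas phase, and both media use them.

Taken in the gas phase, the reaction energy is -87.0 kcal/mol in the methyl member's case and -90.2 kcal/mol in the hydrogen member's: the hydrogen member is lower in reaction energy by 3.2 kcal/mol.

In a conductor-like polarizable continuum model of acetonitrile the reaction energy of the methyl member is -81.3 kcal/mol and that of the hydrogen member -86.2 kcal/mol: the hydrogen member is lower in reaction energy by 4.9 kcal/mol.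

The hydrogen member's reaction energy less the methyl member's equals the energy of an exchange on paper, in which the hydrogen member's reaction runs forwards and the methyl member's backwards.

As the medium changes, the methyl member's reaction energy shifts by +5.7 kcal/mol, the hydrogen member's by +4.0 kcal/mol; that takes the difference from -3.2 kcal/mol to -4.9 kcal/mol: a change of 1.7 kcal/mol.

For this class the count runs over 363 pairs, which draw on 281 reactions: the median sizes are 3.5 kcal/mol for the shift of a reaction energy and 0.4 kcal/mol for the change of a difference; in eight pairs out of ten the change stays at 1.0 kcal/mol or less; of 186 pairs with a lower member in the gas phase, that member is still the lower in the conductor-like model of acetonitrile in 168, the other one in 6, and the call is too close in 12; this pair is part of that count.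

Given a further pair from this class, the difference in the gas phase is kept as the estimate in the conductor-like model of acetonitrile, with 1.0 kcal/mol either way covering eight cases out of ten; of the 186 ranked pairs the ranking survives in 168; the 0.4 kcal/mol of a difference compares with 3.5 kcal/mol for a reaction energy on its own: at least double; the counts compare one setting with the other and give no verdict on the continuum model.

Carried over unchanged, this pair's difference would be off by 1.7 kcal/mol, outside the 1.0 kcal/mol allowed; in the gas phase as in the conductor-like model of acetonitrile, the lower reaction energy belongs to the hydrogen member.

How often such an estimate holds was counted on some computed cases of the class; for further cases it may hold less often.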